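Bonds to make and break, by their labels, in `CC[S:5]([CH2:7][CH3:3])=[N:8]C(=O)c1cccc(C#N)c1>>[CH2:3]=[CH2:7].CC[S:5][NH:8]C(=O)c1cccc(C#N)c1`: H3-N8 forms, while H3-C3 and C7-S5 break. As drawn, from left to right, this step is a syn elimination of a sulfilimine over five centres, the nitrogen taking the beta hydrogen, giving an alkene and a sulfenamide. The reactant `CC[S:5]([CH2:7][CH3:3])=[N:8]C(=O)c1cccc(C#N)c1` is built around the sulfur S5, which carries two ethyl groups and a double bond to the nitrogen N8. One of these ethyl groups is the reacting one. Its methylene carbon C7 is bonded to S5 and bears two hydrogens, and its methyl carbon C3 bears three hydrogens, among them H3. N8 carries no hydrogen in the reactant. Its substituent is an acyl group, whose carbonyl carbon is bonded to a benzene ring, and that ring has a cyano group meta to the carbonyl. Along the drawn chain, H3 is bonded to C3, C3 to C7, C7 to S5 and S5 to N8, with the former H3 and N8 as the two atoms at its ends. One molecule stands on the left of the arrow and two on the right. C3-C7 rises to a double bond in the alkene `[CH2:3]=[CH2:7]`, where C3 and C7 each bear two hydrogens. In the sulfenamide `CC[S:5][NH:8]C(=O)c1cccc(C#N)c1`, the bond between sulfur and nitrogen is drawn single, S5 bears one ethyl group, and N8 now bears the former H3 beside the acyl group. In the steps of this class one molecule passes through the saddle point; either barrier is a height above the reactant at its lowest located minimum; energies, harmonic frequencies and geometries are from B3LYP-D3(BJ)/def2-SVP, the gas ideal, 1 atm, 298.15 K. From electronic to Gibbs free energy a barrier adds three changes: zero-point energy, thermal enthalpy, and entropy times minus the temperature. This step shows 26.7 kcal/mol as electronic barrier and 22.6 kcal/mol in free energy, hence a correction of -4.1 kcal/mol. Four in five of 95 counted steps of the class show a correction from -4.2 kcal/mol to -3.1 kcal/mol, median -3.6 kcal/mol; this step's correction lies inside that range. For a further step of the class: its electronic barrier less 3.6 kcal/mol, margin 0.6 kcal/mol: enough in at least four of five counted steps. What the median correction gives here, 23.1 kcal/mol, misses the computed 22.6 kcal/mol by 0.5 kcal/mol: inside the margin. B3LYP-D3(BJ)/def2-SVP puts this step's electronic barrier too low: on the same geometries ωB97M-V/def2-TZVP gives 36.9 kcal/mol.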